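`[H]/N=[CH:5]/C.[H]/[N:8]=[C:9](\O)[N:1]=[C:2]=[NH:6]`

Question: how high is the barrier when C5 of one imine joins C2 of a cumulated partner while H5 passes to N8, and what does the transition state look like?

The forecaster could see the two drawn structures, the bonds that change, and the method and medium; it saw none of the numbers. The reaction is `[H]/N=[CH:5]/C.[H]/[N:8]=[C:9](\O)[N:1]=[C:2]=[NH:6]>>[H]/[N:6]=[C:2](/[N:1]=[C:9](/O)[NH2:8])[C:5](C)=N`. To name the molecules, partner A is `[H]/N=[CH:5]/C`, which bears C5 and H5, and partner B is `[H]/[N:8]=[C:9](\O)[N:1]=[C:2]=[NH:6]`, which bears N1, C2, N6, N8 and C9. From the drawing alone, C2-C5 forms, N8-H5 forms and C5-H5 breaks. The atoms H5, C5, C2, N1, C9 and N8 close a ring of six atoms at the transition state. In the product the nitrogen N8 carries two hydrogens, and C5 keeps its methyl group and its double bond to nitrogen.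

The forecaster reasoned that the step is a group transfer around this ring, with the electrons of the carbon-hydrogen bond moving toward the new carbon-carbon bond. It reasoned that both partners keep a carbon-nitrogen double bond in the product, so that the reaction energy would do little to ease the climb. The forecaster argued that the hydrogen sits on a doubly bonded carbon, and it thought such a bond to be strong and poorly polarised. In the forecaster's view C5 would have to change its hybridisation while it gives up the hydrogen and binds C2, but this is mistaken: apart from any passing distortion, C5 stays a trigonal imine carbon. The forecaster judged that C2 should take up electrons readily and that N8 should be reasonably basic, but it concluded that the passage of hydrogen from carbon to nitrogen would set the cost. A high barrier was therefore expected.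

For the geometry, the forecaster pictured the hydrogen roughly midway between carbon and nitrogen. It reasoned that the breaking bond should be the longer of the two contacts, since the bond of hydrogen to nitrogen was thought to be the shorter one at rest. The saddle point as a whole was expected to be central.

Now the calculation, beginning with the geometry. The saddle point shows lengths of 2.20 Å for C2-C5 and 1.31 Å for N8-H5 and 1.37 Å for C5-H5 at the transition state. For scale, the ends of the path have C5-H5 measuring 1.11 Å at the reactant end of the path and N8-H5 measuring 1.01 Å at the product end of the path. The motion across the saddle point has a single imaginary frequency of 1523i cm-1. In that mode, C5-H5 makes up 50% of the stretching of the three forming and breaking bonds in the imaginary mode, and N8-H5 makes up 49% of the stretching of the three forming and breaking bonds in the imaginary mode.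

How far have the bonds changed? A word on the scheme: the charges are IAO charges and the bond orders are of Wiberg's kind, in the IAO basis, at B3LYP-D3(BJ)/def2-SVP. By this count, C5-H5 has made 52% of its change in bond order at the transition state, and N8-H5 has made 47% of its change in bond order. For the carbon-carbon bond, C2-C5 has made 31% of its change in bond order. On the whole, the three forming and breaking bonds have made 43% of their change in bond order on average. As for the course of the path, along the path the bonds change in one stage.

The hydrogen in flight can also be followed by its charge. The calculation gives H5 with a charge of 0.11 e at the reactant end of the path and H5 with a charge of 0.20 e at the transition state. Between the two molecules it finds a net charge of 0.02 e on partner A at the transition state.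

The energies remain. As a convention, what follows is electronic energy at M06-2X/def2-TZVP on geometries from B3LYP-D3(BJ)/def2-SVP in the gas phase wherever nothing else is named, with each barrier counted from the complex of the two partners. The calculation gives a barrier of 45.8 kcal/mol in electronic energy above the complex of the two partners at M06-2X/def2-TZVP//B3LYP-D3(BJ)/def2-SVP in the gas phase. Across the whole step it gives a reaction energy of -15.3 kcal/mol in electronic energy between the minima at the two ends of the path at M06-2X/def2-TZVP//B3LYP-D3(BJ)/def2-SVP in the gas phase.

The verdicts follow item by item. On the barrier: the blind forecast of 34.0 kcal/mol for the barrier in electronic energy above the complex of the two partners at M06-2X/def2-TZVP//B3LYP-D3(BJ)/def2-SVP in the gas phase came out 11.8 kcal/mol too low. On the forming bond to hydrogen: the blind forecast of 1.30 Å for N8-H5 at the transition state came out 0.01 Å too short, which counts as a hit. On the breaking bond to hydrogen: the forecast of 1.38 Å for C5-H5 came out 0.01 Å too long, which counts as a hit. On the position of the saddle point: the blind forecast that the transition state would be central holds: the saddle point is central.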